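What sits at the reacting atoms? The step as drawn is `COC(=O)[C:4]#[N+:1][S-:7].C[C:5](C)=[CH:6]C=O>>COC(=O)[C:4]1=[N:1][S:7][C:5](C)(C)[C@@H:6]1C=O`.

As drawn, from left to right, this step is a 1,3-dipolar cycloaddition of a nitrile sulfide to an alkene.

What does each molecule on the left bring? The nitrile sulfide `COC(=O)[C:4]#[N+:1][S-:7]` carries its reacting atoms in a chain of three: C4 bears an ester group and is joined by a triple bond to N1, which holds a formal positive charge, and N1 is bonded to S7, which holds a formal negative charge. The alkene `C[C:5](C)=[CH:6]C=O` has its double bond between C5 and C6. C5 bears two methyl groups, and C6 bears one hydrogen and an aldehyde group.

What stands on the right? One molecule, `COC(=O)C1=NSC(C)(C)[C@@H]1C=O`, with a five-membered ring.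

Which bonds are new? C4-C6 forms, joining the carbon with the ester group to the carbon with the aldehyde group. S7-C5 forms, joining the sulfur to the carbon with the two methyl groups.

Which bonds of the left side are drawn differently on the right? C5-C6 drops to a single bond. C4-N1, a triple bond on the left, is drawn as a double bond on the right.

What else is new in the drawing? N1 and S7 carry no formal charge on the right, and C6 is a stereocentre, drawn with one configuration.

The two reaction energies told here are taken between the separate, relaxed molecules of the two sides, as the product side's energy less the reactant side's; the class is one in which two molecules become one; energies, geometries and harmonic frequencies alike come from B3LYP-D3(BJ)/def2-SVP, gas phase; 298.15 K, every species an ideal gas at 1 atm.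

For this step the calculation gives a reaction energy of -42.5 kcal/mol in electronic energy and of -24.4 kcal/mol in free energy: its correction is +18.1 kcal/mol.

Two molecules end as one, so free motion has turned into vibration: the entropy term alone comes to +15.9 kcal/mol; the rest of the correction, +2.2 kcal/mol, is zero-point energy and thermal enthalpy.

Leaving the class aside and counting all 22,021 computed steps in which two molecules become one, none larger than 28 non-hydrogen atoms, the median correction is +18.1 kcal/mol, four in five from +16.1 kcal/mol to +19.7 kcal/mol; for a similar step of a class not counted here: add 18.1 kcal/mol to its electronic reaction energy; margin 2.0 kcal/mol. That count is mostly of cycloadditions, though, and a whole class of any kind can lie outside its margin, often at about 15 kcal/mol.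

Narrowed to this class (792 counted steps) the median correction is +17.5 kcal/mol and four in five fall between +16.2 kcal/mol and +18.8 kcal/mol; this step's own correction lies inside that range.

On a further step of the class the estimate of the reaction energy in free energy is its electronic reaction energy plus 17.5 kcal/mol, give or take 1.3 kcal/mol, that range's farthest reach from its median; such a margin covers the correction alone and says nothing of how accurate either reaction energy is.

On this step the rule by the count of molecules gives -24.4 kcal/mol, which is the computed value to the tenth.

The class's rule, worked likewise: -42.5 kcal/mol plus 17.5 kcal/mol gives -25.0 kcal/mol, 0.6 kcal/mol from the computed -24.4 kcal/mol, inside the class's margin of 1.3 kcal/mol; on this step the rule by the count of molecules is the closer of the two. On the same geometries the more reliable ωB97M-V/def2-TZVP gives this step an electronic reaction energy of -53.3 kcal/mol.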